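`CO/[CH:1]=[CH:4]/[CH:6]=[CH2:7].COC(=O)[CH:2]=[CH2:9]`

Start with the drawings. The diene in both reactions is `[CH2:7]=[CH:6]/[CH:4]=[CH:1]/OC`, a chain of four carbons running C1, C4, C6, C7, with a methoxy group on C1 and a bare methylene end at C7. The partner is an alkene with a methylene end at C9 and a carbonyl group on C2. In `[CH2:9]=[CH:2]C(=O)OC` that group is methoxycarbonyl, and in `[CH2:9]=[CH:2]C(=O)N(C)C` it is dimethylcarbamoyl. Nothing else differs between the two reactions. Two bonds form, C7-C9 and C1-C2, and a six-membered ring closes, with C6-C4 as its new double bond. The rings that come out are `COC(=O)[C@H:2]1[CH2:9][CH2:7][CH:6]=[CH:4][C@H:1]1OC` and `CO[C@H:1]1[CH:4]=[CH:6][CH2:7][CH2:9][C@H:2]1C(=O)N(C)C`. The varied group stands directly on C2, an atom that gains a bond. The part that differs, methoxy against dimethylamino, hangs on the carbonyl carbon next to C2.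

The forecaster reasoned that the barrier would depend mainly on how low the empty orbital of the alkene partner would lie. The forecaster judged a tertiary amide to be a much weaker activating group than an ester. It reasoned that the nitrogen lone pair would push electron density back toward the alkene carbons. It expected the empty orbital of the dimethylcarbamoyl partner to sit higher for that reason. The forecaster thought the amide would twist away from the plane of the alkene and lose conjugation. The ester should stay flat and withdraw more strongly. The forecaster concluded that the methoxycarbonyl member would have the lower barrier, and it guessed a figure for the gap.

Energies are given in electronic energy at ωB97M-V/def2-TZVP//B3LYP-D3(BJ)/def2-SVP in the gas phase, unless something else is named, and a barrier is counted from the separated molecules. Concerning the order of the two members, the blind forecast that the methoxycarbonyl member would have the lower barrier does not hold: the barrier in electronic energy above the separated molecules at ωB97M-V/def2-TZVP//B3LYP-D3(BJ)/def2-SVP in the gas phase for the methoxycarbonyl member, 16.1 kcal/mol, is higher than that for the dimethylcarbamoyl member, 14.9 kcal/mol. The blind forecast of 2.5 kcal/mol for the gap by which the methoxycarbonyl member would lie below the other, both barriers taken in electronic energy above the separated molecules at ωB97M-V/def2-TZVP//B3LYP-D3(BJ)/def2-SVP in the gas phase, came out 3.7 kcal/mol too large. In the calculation, the barrier in electronic energy above the separated molecules at ωB97M-V/def2-TZVP//B3LYP-D3(BJ)/def2-SVP in the gas phase of the methoxycarbonyl member lies 1.2 kcal/mol above that of the dimethylcarbamoyl member.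

Now to the transition state of each member, where the reacting atoms form a ring of six atoms in an endo, s-cis arrangement. Charges are IAO charges and bond orders are Wiberg bond orders in the IAO basis, at B3LYP-D3(BJ)/def2-SVP. The varied group sits on C2. The bond to ask about is C1-C2, the one that closes onto that carbon, with C7-C9 as its counterpart at the methylene end. In the optimised structure, C7-C9 at the transition state of the methoxycarbonyl member, 2.02 Å, is shorter than C1-C2, 2.56 Å. At the transition state of the methoxycarbonyl member, C7-C9 is further along than C1-C2. The dimethylcarbamoyl member comes next: C7-C9 at the transition state of the dimethylcarbamoyl member, 2.02 Å, is shorter than C1-C2, 2.55 Å. C7-C9 is further along than C1-C2 at the transition state of the dimethylcarbamoyl member. Set against each other, the two members are about the same in the C7-C9 distance, the C1-C2 distance, the charge on C7, the charge on C1, the charge on C9 and the charge on C2, all at the transition state. Along the path, the transition state is early in both members. As for where the step ends, the reaction energy in electronic energy between the separate, relaxed molecules of the two sides at ωB97M-V/def2-TZVP//B3LYP-D3(BJ)/def2-SVP in the gas phase for the dimethylcarbamoyl member, -42.0 kcal/mol, and that for the methoxycarbonyl member, -42.1 kcal/mol, are about the same. For a second look at the two barriers, the barrier in electronic energy above the separated molecules at B3LYP-D3(BJ)/def2-SVP in the gas phase for the methoxycarbonyl member, 8.6 kcal/mol, is higher than that for the dimethylcarbamoyl member, 7.4 kcal/mol.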